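Question: for the addition of `[H]/N=[NH+]\[CH-]C` to `[H]/N=C/C`, follow the changing bonds along the computed path and state where the transition state lies, how the bond changes are timed, and how high the barrier is.

The answer starts from the structures as drawn. In `[H]/[N:9]=[NH+:5]\[CH-:6]C` three atoms stand in a chain. C6 carries a methyl group, one hydrogen and a formal negative charge. Its neighbour N5 carries one hydrogen and a formal positive charge, and it is drawn with a double bond to the terminal N9, which also bears one hydrogen. In `[H]/N=[CH:4]/C` the carbon C4 is doubly bonded to an imine nitrogen and carries a methyl group and the hydrogen H4. The product `[H]/N=[C:4](/C)[NH:9][NH:5][CH2:6]C` keeps that imine double bond and that methyl group on C4. The former H4 is now found on C6, and C4 is bonded to N9.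

The drawn bookkeeping is then short. C6-H4 forms, N9-C4 forms, and C4-H4 breaks. N9-N5 drops to a single bond, and both formal charges are gone in the product. The reacting atoms C4, H4, C6, N5 and N9 form a ring of five atoms at the transition state.

Three things remain open. Does the hydrogen pass from C4 to C6 in the same event in which nitrogen attaches to C4? Where on the path does the energy reach its top? How high is that top?

Two conventions come ahead of the numbers. For the energies, the level is B3LYP-D3(BJ)/def2-SVP in the gas phase and the energies are given in electronic energy, unless something else is named; a barrier is counted from the complex of the two partners. For the bonds, by bond order is meant the Wiberg bond order in the IAO basis.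

On the form of the path, the path runs in one stage. As for the position of the top, the transition state lies at 43% of the stretch of the path in which the bonds change, and judged by how far the bond changes have come, the transition state is early.

How do the two new bonds compare at that point? In the calculation, at the transition state, N9-C4 and C6-H4 are about equally far along. How does the bond being given up compare with the one that replaces it? Here at the transition state, C4-H4 and C6-H4 are about equally far along.

The height of the top comes out as a 34.0 kcal/mol barrier in electronic energy above the complex of the two partners at B3LYP-D3(BJ)/def2-SVP in the gas phase. A single-point energy on the same geometry yields a 37.3 kcal/mol barrier in electronic energy above the complex of the two partners at ωB97M-V/def2-TZVP//B3LYP-D3(BJ)/def2-SVP in the gas phase.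

Beyond the top, the thing to look at is H4 and its two distances, one to the carbon it leaves and one to the carbon it joins, along with the distance from N9 to C4. The computed path shows that at 51% of the stretch of the path in which the bonds change the electronic energy at B3LYP-D3(BJ)/def2-SVP in the gas phase is 30.4 kcal/mol above the complex of the two partners, with C6-H4 at 1.37 Å (bond order 0.57), N9-C4 at 1.95 Å (0.58), C4-H4 at 1.47 Å (0.36).

What is left to inspect is the product end of the stretch, where the question is how close the nitrogen-carbon contact has come to the length of an ordinary single bond and what energy the system has there. The optimised path has it that at 98% of that stretch the energy is -21.7 kcal/mol, with C6-H4 at 1.11 Å (bond order 0.92), N9-C4 at 1.55 Å (0.98), C4-H4 at 2.21 Å (0.02).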